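`CCOC(=O)/[C:2]([CH:4]=[CH2:6])=[CH:9]/[CH:11]=[CH:10]\[CH3:7]>>CCOC(=O)[C:2](=[CH:4]/[CH3:6])/[CH:9]=[CH:11]\[CH:10]=[CH2:7]`

`CC(C)(C)O/[C:2]([CH:4]=[CH2:6])=[CH:9]/[CH:11]=[CH:10]\[CH3:7]>>CC(C)(C)O[C:2](=[CH:4]/[CH3:6])/[CH:9]=[CH:11]\[CH:10]=[CH2:7]`

The two reactions drawn here belong to one class: read from left to right, each is a [1,7]-sigmatropic hydrogen shift.

A single group on C2 separates the two structures: the ethoxycarbonyl member carries an ethoxycarbonyl group there, an ester bound through its carbonyl carbon, and the tert-butoxy member carries a tert-butoxy group, bound through its oxygen. Apart from that group, the two reactants are drawn alike. Each is an open chain of seven carbons, running C6, C4, C2, C9, C11, C10, C7, with three conjugated double bonds and a methyl end at C7. In both reactions the hydrogen H7 passes from one end of the chain to the other: H7-C7 breaks and H7-C6 forms. Along the chain, C4-C6, C9-C2 and C10-C11 each drop to a single bond, while C2-C4, C11-C9 and C7-C10 each rise to a double bond. No bond forms or breaks at C2, though two of the bonds that change order, C9-C2 and C2-C4, meet there; C4 stands between it and C6, and C9, C11 and C10 stand between it and C7. Each product is a triene with a methyl end at C6 and a methylene end at C7, and the group stays on C2.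

The numbers compared are electronic energies in the gas phase; the zero of both barriers is the reactant at its lowest located minimum; at 1.0 kcal/mol or less a gap counts as too close to call; no structure is optimised anew for either level: the geometries are those of B3LYP-D3(BJ)/def2-SVP.

The ethoxycarbonyl member's barrier stands at 24.3 kcal/mol and the tert-butoxy member's at 27.1 kcal/mol at M06-2X/def2-TZVP; the ethoxycarbonyl member's is the lower by 2.8 kcal/mol.

The ethoxycarbonyl member comes to a barrier of 25.8 kcal/mol at ωB97M-V/def2-TZVP, the tert-butoxy member to one of 28.4 kcal/mol, a gap of 2.6 kcal/mol with the ethoxycarbonyl member as the lower.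

The barriers move by +1.5 kcal/mol for the ethoxycarbonyl member and by +1.3 kcal/mol for the tert-butoxy member between M06-2X/def2-TZVP and ωB97M-V/def2-TZVP; the tert-butoxy member's barrier less the ethoxycarbonyl member's makes a gap of +2.8 kcal/mol before the change and of +2.6 kcal/mol after, a move of 0.2 kcal/mol.

With 164 pairs of 66 reactions of this class counted, the sizes of the moves have these medians: 1.4 kcal/mol for a barrier, 0.2 kcal/mol for a gap; for eight of ten gaps the move is 0.4 kcal/mol or less; 97 of the pairs have a gap that is called at M06-2X/def2-TZVP: at ωB97M-V/def2-TZVP the order is kept in 87 of these, turned round in none and too close to call in 10; this pair is among those counted.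

Turning to a further pair of the class, the gap at ωB97M-V/def2-TZVP is usually found within 0.4 kcal/mol of the gap at M06-2X/def2-TZVP; a single barrier is another matter: its median move, 1.4 kcal/mol, is at least twice the gap's, 0.2 kcal/mol; the 0.4 kcal/mol comes from the spread of the gaps' moves and holds nothing of the error of either level.

The gap of this pair moves by 0.2 kcal/mol, which lies within the 0.4 kcal/mol of eight in ten; the ethoxycarbonyl member has the lower barrier at M06-2X/def2-TZVP and at ωB97M-V/def2-TZVP alike: the order holds.

How often such an estimate holds was counted on some computed cases of the class; for further cases it may hold less often.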